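What bonds have to be made and broken in `COC[S:7]C.Fc1c(F)c(F)c([C:4](=[O:2])[O:5][OH:3])c(F)c1F>>COC[S@@:7](C)=[O:3].Fc1c(F)c(F)c([C:4]([OH:2])=[O:5])c(F)c1F`, and what can you tell me about its barrier?

S7-O3 and H3-O2 have to form, and O3-H3 and O3-O5 have to break. As drawn, from left to right, this step is an oxidation of a sulfide or thiophene at sulfur by a peracid.

Take the two molecules in turn. In the sulfide, S7 carries two carbon groups and nothing else: a methyl group on one side and a methoxymethyl group on the other, whose methylene carbon stands between S7 and an ether oxygen. S7 is the one atom of this molecule whose bonds change.

The peracid is the other partner. Its benzene ring has six carbons: five of them bear fluorine, and the sixth bears C4. C4 is the carbon of the peracid group, and it carries O2 by a double bond and O5 by a single bond. O5 is joined to O3, and O3 ends the chain with H3. So the chain runs from C4 through O5 and O3 to H3, with O2 as a second oxygen on C4.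

Now follow the atoms. O3 parts with both of its partners, O5 and H3, and passes to S7, while H3 stays on the acid side and passes across to O2.

In the sulfoxide, S7 bears O3 through a new bond, drawn double, beside its methyl and methoxymethyl groups, and the sulfur is drawn with a defined configuration. On the other side, C4-O2 drops to a single bond, O5-C4 rises to a double bond, and O2 bears the former H3: this is the carboxylic acid, with its fluorinated ring as it was.

Electronic energies in the gas phase, barriers from the separated molecules; both levels on geometries from B3LYP-D3(BJ)/def2-SVP. +0.8 kcal/mol: by so much this step's barrier moves from B3LYP-D3(BJ)/def2-SVP, 2.4 kcal/mol, to B3LYP-D3(BJ)/def2-TZVP, 3.2 kcal/mol. Its class, 56 steps computed alike, has a median of +0.6 kcal/mol for that change, with eight of ten from -0.8 kcal/mol to +2.1 kcal/mol: this step lies inside that span. A next step of this class computed alike: its barrier at B3LYP-D3(BJ)/def2-SVP plus the class's median, give or take 1.5 kcal/mol, is what to expect at B3LYP-D3(BJ)/def2-TZVP: it held in eight of ten or more of these steps. Held against this step: the sum, 3.0 kcal/mol, lies 0.2 kcal/mol from the barrier at B3LYP-D3(BJ)/def2-TZVP, 3.2 kcal/mol: inside the allowance.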